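Begin at the reactant end of the path, before any bond has started to change. Take the step with its labels in front of you: `O=[C:1]([N:4]=[N+:9]=[N-:7])[C:8]1(c2ccco2)CC1>>[N:7]#[N:9].O=[C:1]=[N:4][C:8]1(c2ccco2)CC1`. As drawn, from left to right, this step is a Curtius rearrangement.

What do you have on the left? One molecule, the acyl azide `[N-:7]=[N+:9]=[N:4][C:1](=O)[C:8]1(c2ccco2)CC1`. Read it from the carbonyl end. C1 carries a double bond to an unlabelled oxygen, a single bond to N4 and a single bond to C8. From N4 the azide chain runs on to N9 and ends at N7. As drawn, N4-N9 and N9-N7 are both double bonds, N9 bears a positive formal charge and N7 a negative one. N4 bears no hydrogen and no other group: C1 and N9 are its only neighbours.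

What sits on C8? It carries no hydrogen. C8 is bonded to C1, to two methylene carbons and to a furan ring. The two methylene carbons are also joined to each other, so C8 belongs to a cyclopropane ring. That ring has three carbons. The furan ring has five ring atoms, four carbons and one oxygen, and it is attached to C8 through the ring carbon next to its oxygen.

And on the right? Two molecules. One is molecular nitrogen, `[N:7]#[N:9]`, made of N7 and N9. The other is the isocyanate `O=[C:1]=[N:4][C:8]1(c2ccco2)CC1`, in which N4 stands between C1 and C8, and C1 has double bonds to its oxygen and to N4.

Which bonds change? One forms and two break. C8-N4 forms. C8-C1 breaks. N4-N9 breaks. Two further bonds change their order: C1-N4 rises to a double bond, and N9-N7 rises to a triple bond. So C8, carrying its cyclopropane ring and its furan ring, moves from C1 over to N4, and in the same step N7 and N9 leave as one molecule. C1 keeps its oxygen throughout. The furan ring and the methylene carbons stay as drawn.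

How far a bond has come means the share that it has made of its change in Wiberg bond order between the path's two ends; energies are electronic, at B3LYP-D3(BJ)/def2-SVP, in the gas phase, counted from the minimum at the reactant end of the path. This step's barrier is 38.7 kcal/mol and its reaction energy -43.5 kcal/mol. The saddle point in numbers: C8-N4 2.18 Å (bond order 0.15), C8-C1 1.58 Å (bond order 0.78) and N4-N9 1.77 Å (bond order 0.51). On the mean the three forming and breaking bonds have come 34% of their way at the saddle point; the 165 steps of its class computed alike show a median of 35%, eight of ten between 33% and 36%: this step lies at the lower edge of that span, within a point of its end. Up to a reaction energy of -47.7 kcal/mol, their median, these steps make up the more downhill half, with saddle points at a median of 35%; the other half at 35%: within a point of each other: in this class the two halves do not part; this step is of the less downhill half. Its class beside two others computed alike, in the order of their median reaction energies; each gives that median and the median of how far the bonds have come at the saddle points: this step's own class, 165 steps: -47.7 kcal/mol, 35%; 299 steps of the kind a 1,3-dipolar cycloaddition of a sulfine (a thiocarbonyl oxide) to an alkene: -30.6 kcal/mol, 37%; 210 steps of the kind an electrocyclic ring opening of a cyclobutene: -9.5 kcal/mol, 45%. On a next step of this step's class allow for 2 points to either side of the class's median: eight of ten or more of its steps lie within that. On the same geometries the more reliable ωB97M-V/def2-TZVP gives this step a barrier of 31.2 kcal/mol and a reaction energy of -51.9 kcal/mol. At ωB97M-V/def2-TZVP the median reaction energy for this step's class would be about -56 kcal/mol in place of -47.7 kcal/mol. At ωB97M-V/def2-TZVP the median reaction energy for the 1,3-dipolar cycloaddition of a sulfine to an alkene would be about -27 kcal/mol in place of -30.6 kcal/mol.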